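Start with the groups at the reacting atoms, in `C/[N:5]=[N+:2](\C)[N-:6]C(=O)C(F)(F)F.C/[CH:3]=[CH:9]/OC(F)(F)F>>C[N:5]1[N:2](C)[N:6](C(=O)C(F)(F)F)[C@H:3](C)[C@H:9]1OC(F)(F)F`. As drawn, from left to right, this step is a 1,3-dipolar cycloaddition of an azimine to an alkene.

What sits on the three nitrogens of the azimine? N5 carries a methyl group and is drawn double-bonded to N2. N2 carries a second methyl group and the formal positive charge. N6 is single-bonded to N2, carries the formal negative charge, and bears a trifluoroacetyl group, joined through its carbonyl carbon. And the alkene? C3 carries a methyl group and one hydrogen, while C9 carries one hydrogen and a trifluoromethoxy group, joined through its oxygen.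

Which atoms meet? The two ends of the azimine, N5 and N6, each take one alkene carbon: N5 takes C9, the carbon bearing the oxygen, and N6 takes C3, the carbon bearing the methyl group. N5-C9 forms, and N6-C3 forms. What becomes of the two double bonds? N5-N2 drops to a single bond, and C9-C3 drops to a single bond. The product carries no formal charge on N2 or N6, and you can count a five-membered ring in it, made up of N5, N2, N6, C3 and C9. C3 and C9 are drawn there as stereocentres.

The geometries are those optimised in the gas phase, and a solvent model enters by single-point energies on them; every barrier here is an electronic energy at B3LYP-D3(BJ)/def2-SVP; barriers are heights above the separated molecules. This step's numbers are for its endo transition state. Endo and exo go by the alkene's methyl group here, and not by its ether group. This step has a barrier of 6.8 kcal/mol in the gas phase and one of 9.2 kcal/mol in a conductor-like polarizable continuum model of toluene; the shift with the change of medium is +2.4 kcal/mol. Among the steps counted for the class, 203 in all, the median of the shifts is +2.3 kcal/mol, and +1.0 kcal/mol to +3.5 kcal/mol is the span of eight in ten; this step, itself counted, lies within that span. If a further step of this class is in question, the estimate of the barrier in the conductor-like model of toluene is the value in the gas phase plus 2.3 kcal/mol; the margin that goes with the estimate is 1.3 kcal/mol, the farthest that the span runs from its median; such a margin leaves the continuum model's own error aside; the margin of this class is larger than half of its median shift (1.3 kcal/mol against 2.3 kcal/mol): in eight of ten counted steps the barrier shifts the same way, by +1.0 kcal/mol at one end and +3.5 kcal/mol at the other. On the present step 6.8 kcal/mol plus 2.3 kcal/mol comes out at 9.1 kcal/mol, and the calculation in the conductor-like model of toluene has 9.2 kcal/mol; the two lie 0.1 kcal/mol apart, inside the margin; without the 2.3 kcal/mol of the rule the gap is 2.4 kcal/mol. With the geometries unchanged, a better level, ωB97M-V/def2-TZVP, gives this step a gas-phase barrier of 15.5 kcal/mol.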